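Question: how high is the barrier of the addition of `[O-:4][N+:9]#[C:1]Cl` to `O=C1[CH:6]=[CH:5]C(=O)C(Br)=C1`, and what does each level of theory applied to it give?

Two bonds have to be made and none has to be broken outright. C1-C6 forms between the chlorine-bearing carbon of `Cl[C:1]#[N+:9][O-:4]` and one alkene carbon of `O=C1C=C(Br)C(=O)[CH:5]=[CH:6]1`. O4-C5 forms between the terminal oxygen and the neighbouring alkene carbon. Along the way, C1-N9 drops to a double bond and C6-C5 drops to a single bond. The alkene that reacts is the one without bromine; C5 stands next to the carbonyl group that also adjoins the bromine-bearing carbon. The product `O=C1C=C(Br)C(=O)[C@@H:5]2[O:4][N:9]=[C:1](Cl)[C@H:6]12` carries a new ring fused to the old one along C5 and C6. At the saddle point the reacting atoms C1, N9, O4, C5 and C6 form a ring of five atoms. The saddle point and the minima on both sides were optimised at B3LYP-D3(BJ)/def2-SVP; every other level is a single point on those structures.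

What is open? How high is the barrier at the geometry's own level? What do the two other levels give for it, and for the reaction energy? By how much does each of them stand apart?

A convention comes before any number: energies are given in electronic energy at B3LYP-D3(BJ)/def2-SVP in the gas phase, unless something else is named, and a barrier is counted from the separated molecules. For the climb, the barrier in electronic energy above the separated molecules in the gas phase, always with the saddle point and the minima on both sides as optimised at B3LYP-D3(BJ)/def2-SVP, comes to 1.0 kcal/mol at B3LYP-D3(BJ)/def2-SVP, 9.5 kcal/mol at M06-2X/def2-TZVP and 1.3 kcal/mol at PBE0-D3(BJ)/def2-SVP.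

Now the reaction energies. The geometry's own level yields a -42.4 kcal/mol reaction energy in electronic energy between the separate, relaxed molecules of the two sides at B3LYP-D3(BJ)/def2-SVP in the gas phase. Next comes a -45.5 kcal/mol reaction energy in electronic energy between the separate, relaxed molecules of the two sides at M06-2X/def2-TZVP//B3LYP-D3(BJ)/def2-SVP in the gas phase. The third value is a -48.9 kcal/mol reaction energy in electronic energy between the separate, relaxed molecules of the two sides at PBE0-D3(BJ)/def2-SVP//B3LYP-D3(BJ)/def2-SVP in the gas phase.

The shifts remain, in the same order of levels. Going from B3LYP-D3(BJ)/def2-SVP to M06-2X/def2-TZVP//B3LYP-D3(BJ)/def2-SVP, in electronic energy in the gas phase, raises the barrier, counted from the separated molecules, by 8.5 kcal/mol. Going from B3LYP-D3(BJ)/def2-SVP to PBE0-D3(BJ)/def2-SVP//B3LYP-D3(BJ)/def2-SVP, in electronic energy in the gas phase, moves the barrier, counted from the separated molecules, by 0.3 kcal/mol, which counts as about the same.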